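Which bonds have to be made in `C=C[N:8]=[N+:1]=[N-:5].COC[CH:4]=[C:6](C)C>>C=C[N:8]1[N:1]=[N:5][C:6](C)(C)[C@@H:4]1COC`? Two of them, N8-C4 and N5-C6. And what has to give way? As drawn, no bond is lost outright, but C4-C6 drops to a single bond and N8-N1 drops to a single bond. The step drawn here, read from left to right, is a 1,3-dipolar cycloaddition of an azide to an alkene.

Now read the partners with me. N8 is the azide nitrogen that carries the ethenyl group, and it is joined to C4, the alkene carbon that carries the methoxymethyl group. N5 is the terminal nitrogen, and it is joined to C6, the alkene carbon with two methyl groups. The product holds a five-membered ring of N8, N1, N5, C6 and C4, with a double bond between N1 and N5 and the formal charges gone.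

The saddle point of this step has the reacting atoms in a ring of five atoms. It was optimised at B3LYP-D3(BJ)/def2-SVP in the gas phase, and so were the minima on both sides. Every other level you meet today is a single point on those geometries. So what do you want to ask? How high is the barrier? What does each of the other levels do to it? And what becomes of the energy of the whole step?

Unless something else is named, an energy here is an electronic energy at B3LYP-D3(BJ)/def2-SVP in the gas phase and a barrier is counted from the separated molecules.

Take the levels by their names, one functional after another and one basis set after another. Here is the opening case: with B3LYP-D3(BJ)/def2-SVP as the reference, B3LYP/6-31G(d)//B3LYP-D3(BJ)/def2-SVP gives a barrier, counted from the separated molecules, that is 7.2 kcal/mol higher, in electronic energy in the gas phase. The next two levels share a functional and differ in basis set. With B3LYP-D3(BJ)/def2-SVP as the reference, M06-2X/6-31G(d)//B3LYP-D3(BJ)/def2-SVP gives a barrier, counted from the separated molecules, that is 4.3 kcal/mol higher, in electronic energy in the gas phase. On that same functional, with the other basis set, with B3LYP-D3(BJ)/def2-SVP as the reference, M06-2X/6-311+G(d,p)//B3LYP-D3(BJ)/def2-SVP gives a barrier, counted from the separated molecules, that is 5.8 kcal/mol higher, in electronic energy in the gas phase. One level remains, with another functional and another basis set, and with B3LYP-D3(BJ)/def2-SVP as the reference, ωB97X-D/def2-TZVP//B3LYP-D3(BJ)/def2-SVP gives a barrier, counted from the separated molecules, that is 9.4 kcal/mol higher, in electronic energy in the gas phase.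

What are the barriers themselves? Keep the same order, with the reference in front. The reference comes with a 14.0 kcal/mol barrier in electronic energy above the separated molecules at B3LYP-D3(BJ)/def2-SVP in the gas phase. The next single point brings a 21.2 kcal/mol barrier in electronic energy above the separated molecules at B3LYP/6-31G(d)//B3LYP-D3(BJ)/def2-SVP in the gas phase. The pair on one functional opens with an 18.3 kcal/mol barrier in electronic energy above the separated molecules at M06-2X/6-31G(d)//B3LYP-D3(BJ)/def2-SVP in the gas phase. Its partner comes out with a 19.8 kcal/mol barrier in electronic energy above the separated molecules at M06-2X/6-311+G(d,p)//B3LYP-D3(BJ)/def2-SVP in the gas phase. The remaining single point closes the series with a 23.4 kcal/mol barrier in electronic energy above the separated molecules at ωB97X-D/def2-TZVP//B3LYP-D3(BJ)/def2-SVP in the gas phase.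

And the whole step, from the two partners to the ring? Again you keep the order. The reference comes with a -32.3 kcal/mol reaction energy in electronic energy between the separate, relaxed molecules of the two sides at B3LYP-D3(BJ)/def2-SVP in the gas phase. The next single point brings a -25.0 kcal/mol reaction energy in electronic energy between the separate, relaxed molecules of the two sides at B3LYP/6-31G(d)//B3LYP-D3(BJ)/def2-SVP in the gas phase. The pair on one functional opens with a -39.3 kcal/mol reaction energy in electronic energy between the separate, relaxed molecules of the two sides at M06-2X/6-31G(d)//B3LYP-D3(BJ)/def2-SVP in the gas phase. Its partner comes out with a -36.5 kcal/mol reaction energy in electronic energy between the separate, relaxed molecules of the two sides at M06-2X/6-311+G(d,p)//B3LYP-D3(BJ)/def2-SVP in the gas phase. The calculation closes the series with a -32.3 kcal/mol reaction energy in electronic energy between the separate, relaxed molecules of the two sides at ωB97X-D/def2-TZVP//B3LYP-D3(BJ)/def2-SVP in the gas phase.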